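Look at `[H]/[N:3]=[NH+:7]\[CH-:8]C.N[CH2:2]O>>C[CH:8]([NH:7][NH2:3])[CH:2](N)O`: you have to make C2-C8 and N3-H2, and you have to break C2-H2. A carbon-carbon bond forms, a hydrogen-nitrogen bond forms, a carbon-hydrogen bond breaks and a nitrogen-nitrogen double bond becomes a single bond: this step and the other members of its class, steps that start from two molecules, taken from a public data set and computed anew, share this pattern of bonds. Of a structure only the changing bonds, and which of them have an atom in common, decide on membership; 9 non-hydrogen atoms is the largest member's size.

What are you starting from? The first molecule has the chain N3, N7, C8. N3 carries one hydrogen and a double bond to N7. N7 carries one hydrogen and a formal positive charge. C8 carries one hydrogen, a methyl group and a formal negative charge. The two charges cancel, so the molecule is neutral overall. And the second molecule? It is aminomethanol: C2 bears an amino group, a hydroxyl group and two hydrogens, and H2 is one of those two hydrogens.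

Where does H2 go? It leaves C2 for N3, and in the same step C8 becomes the new partner of C2. N7-N3 drops to a single bond. At the saddle point the reacting atoms C2, C8, N7, N3 and H2 form a ring of five atoms.

What is new in the product? The C2-C8 bond joins the two molecules into one chain. C2 now bears C8, one hydrogen, and its amino and hydroxyl groups. C8 bears C2, N7, one hydrogen and the methyl group. N3 is an amino end with two hydrogens, and N7 and C8 have lost their formal charges.

On geometries from B3LYP-D3(BJ)/def2-SVP throughout: electronic energies in the gas phase, with barriers from the separated molecules. This step's barrier is 38.1 kcal/mol at M06-2X/def2-TZVP and 37.2 kcal/mol at ωB97M-V/def2-TZVP: it moves by -0.9 kcal/mol. For that change the class's median is -0.9 kcal/mol over 44 steps computed alike; eight of ten lie between -1.4 kcal/mol and -0.1 kcal/mol; this step lies inside that span. What carries over to a next step computed alike is the barrier at M06-2X/def2-TZVP plus the class's median, with an allowance of 0.8 kcal/mol, as an estimate of the barrier at ωB97M-V/def2-TZVP: in the class itself that held for eight of ten or more of the steps. If nothing is added, this step's barrier at M06-2X/def2-TZVP is 0.9 kcal/mol off the one at ωB97M-V/def2-TZVP; once the median is added the distance is 0.0 kcal/mol (the sum: 37.2 kcal/mol): within the allowance. This step is one of the 44 steps counted.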